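I start with what is drawn. The reactant is `C[c:6]1[nH][c:4](N)[c:9](C)[c:7]1C`, a five-membered ring of four carbons and one nitrogen that carries a hydrogen. C4 and C6 are the two carbons next to that nitrogen. C4 bears the amino group. C6 bears a methyl group. C7 and C9 sit on the other side of the ring, joined to each other, and each bears a methyl group. Every ring carbon is substituted.

Now the product, `C[C:7]1=[C:9](C)[C:4]2(N)N[C:6]12C`. C4-C6 forms. That new link runs across the ring, so the nitrogen, C4 and C6 now make a three-membered ring. C4, C6, C7 and C9 make a four-membered ring. The two small rings share the new link. C9-C7 rises to a double bond. No bond breaks.

What would one expect from the structures alone? The forecaster reasoned that the delocalised stabilisation of the reactant ring would be given up entirely. It reasoned that the product, with two small rings sharing a bond, should lie very high in energy. The forecaster thought that closing across a bridge of one atom would deny the four-electron closure its usual orbital alignment. It thought the amino and methyl groups could help only slightly. The forecaster concluded that the barrier should be very high. The forecaster argued that the saddle point should look like the product, since the product was expected to lie so far above the reactant. It expected a late transition state. The forecaster reasoned that the path should run in a single stage with one saddle, since only one bond was thought to form while the pi system would reorganise alongside it.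

I commit to conventions and then walk the path. For what comes next, energies are given in electronic energy at B3LYP-D3(BJ)/def2-SVP in the gas phase, unless something else is named, and a barrier is counted from the minimum at the reactant end of the path. Also, the bond orders are of Wiberg's kind, in the IAO basis.

I watch the gap between C4 and C6. Where does the top lie? In the calculation, at 32% of the stretch of the path in which the bonds change the electronic energy at B3LYP-D3(BJ)/def2-SVP in the gas phase is 93.8 kcal/mol above the minimum at the reactant end of the path, with C4-C6 at 1.93 Å (bond order 0.39). This point is the saddle, and the climb to it is a barrier in electronic energy above the minimum at the reactant end of the path at B3LYP-D3(BJ)/def2-SVP in the gas phase that comes to 93.8 kcal/mol. A single point on the same geometry yields a barrier in electronic energy above the minimum at the reactant end of the path at ωB97M-V/def2-TZVP//B3LYP-D3(BJ)/def2-SVP in the gas phase that comes to 92.3 kcal/mol. On the height, the blind forecast of 70.0 kcal/mol for the barrier in electronic energy above the minimum at the reactant end of the path at B3LYP-D3(BJ)/def2-SVP in the gas phase came out 23.8 kcal/mol too low.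

Position next. The blind forecast that the transition state would be late does not hold: judged by how far the bond changes have come, the transition state is early.

I move on toward the product end and look at the same pair of atoms again. There, at 78% of the stretch of the path in which the bonds change the electronic energy at B3LYP-D3(BJ)/def2-SVP in the gas phase is 85.9 kcal/mol above the minimum at the reactant end of the path, with C4-C6 at 1.61 Å (bond order 0.77).

One thing remains, the form of the path: the blind forecast that the path would run in one stage holds: the path has a single stage.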